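I start from the drawing: `O=[C:4]=[C:1](F)F.FC[C:9]#[CH:7]>>O=[C:4]1[C:1](F)(F)[CH:7]=[C:9]1CF`. Partner A is `O=[C:4]=[C:1](F)F`, which bears C1 and C4, and partner B is `[CH:7]#[C:9]CF`, which bears C7 and C9. The frontier orbitals come next. Partner A has the HOMO of partner A at -6.6 eV at B3LYP-D3(BJ)/def2-SVP and the LUMO of partner A at -2.8 eV at B3LYP-D3(BJ)/def2-SVP. Partner B has the HOMO of partner B at -7.8 eV at B3LYP-D3(BJ)/def2-SVP and the LUMO of partner B at 0.1 eV at B3LYP-D3(BJ)/def2-SVP. Which pairing of filled and empty orbital is the closer one? The gap from the HOMO of partner B to the LUMO of partner A at B3LYP-D3(BJ)/def2-SVP, 5.0 eV, is smaller than the gap from the HOMO of partner A to the LUMO of partner B at B3LYP-D3(BJ)/def2-SVP, 6.7 eV. I note that, and I keep one question open: does charge really pass from partner B to partner A?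

Now the bonds. I read them off the labels. Two bonds form: C1-C7 and C4-C9. C1-C4 drops to a single bond. The triple bond C9-C7 ends as a double bond. The step drawn here, read from left to right, is a [2+2] cycloaddition of a ketene with an alkyne to a cyclobutenone. The product holds a four-membered ring.

Next, the groups. C1 bears two fluorines. C4 bears the oxygen. C7 bears a hydrogen. C9 bears the methylene group with its fluorine. The two ends of partner A are plainly different, and so are the two ends of partner B. That gives me my questions. Do the two new bonds form in equal measure? If they differ, which one has come further? Where on the path does the saddle point stand?

I go to the saddle point. The calculation finds a single imaginary frequency of 312i cm-1 there. The optimised structure has 2.76 Å for C1-C7 and 1.95 Å for C4-C9 at the transition state. I need the finished ring for scale, and it has C1-C7 at 1.52 Å at the product end of the path and C4-C9 at 1.50 Å. Lengths alone leave me wanting a measure of progress. The charges are IAO charges and the bond orders are of Wiberg's kind, in the IAO basis, at B3LYP-D3(BJ)/def2-SVP. Here C4-C9 stands at 34% of its change in bond order at the transition state, and C1-C7 stands at 11% of its change in bond order. The two forming bonds have made 22% of their change in bond order on average. I can now settle the sequence. Along the path C4-C9 changes before C1-C7. The path runs in two stages through a single transition state, with no minimum between them. And the position? The saddle point is early.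

Back to my open question about charge. Partner B has given up 0.19 e of charge at the transition state, and partner A has taken up 0.19 e of charge at the transition state. I check one atom of the new bond, C4. The path opens with a charge of 0.34 e on C4 at the reactant end of the path, and the saddle point has a charge of 0.26 e on C4 at the transition state.

Now the cost. Unless something else is named, an energy here is an electronic energy with zero-point energy at ωB97M-V/def2-TZVP on geometries from B3LYP-D3(BJ)/def2-SVP in the gas phase and a barrier is counted from the complex of the two partners. What does it take to bend each partner into its saddle-point shape? The electronic distortion energy of partner A at B3LYP-D3(BJ)/def2-SVP in the gas phase, 14.7 kcal/mol, is larger than that of partner B, 3.0 kcal/mol. What do the two bent partners get in return from each other? The calculation gives an electronic interaction energy of -13.1 kcal/mol between the two distorted partners at the transition state at B3LYP-D3(BJ)/def2-SVP in the gas phase.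

How high is the climb, then? I take a barrier of 11.9 kcal/mol at ωB97M-V/def2-TZVP//B3LYP-D3(BJ)/def2-SVP in the gas phase, in electronic energy with zero-point energy, above the complex of the two partners.

Where does the step end? The path closes with a reaction energy of -67.8 kcal/mol at ωB97M-V/def2-TZVP//B3LYP-D3(BJ)/def2-SVP in the gas phase, in electronic energy with zero-point energy, between the minima at the two ends of the path.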